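The reaction is drawn as `Fc1ccc(c(F)c1C(=O)N)O[C@H](COc1ccccc1)C[OH:3].[C:5](C(C)C)([n+:6]1ccc(N2CCCC2)cc1)=O.[C:9](C(C)C)(=O)[O-:8]>>c1cccc(OC[C@H](C[O:3][C:5](C(C)C)=O)Oc2ccc(F)c(c2F)C(N)=O)c1.C(C)(C)[C:9](=O)[OH:8].c1c(cc[n:6]c1)N1CCCC1`. The drawing shows an acyl transfer from an acyl pyridinium ion to an alcohol, with a carboxylate taking the proton. In the substrate, O3 belongs to a primary hydroxyl group and carries H3, and its methylene carbon stands beside the stereocentre. In the isobutyryl pyrrolidinopyridinium, the carbonyl carbon C5 is bonded to the ring nitrogen N6, which bears the positive formal charge, and a pyrrolidine ring stands para to N6. In the isobutyrate, O8 bears the negative formal charge and is bonded to the carboxylate carbon C9. On the product side, O3 is bonded to C5 in an ester, O8 carries the former H3 in isobutyric acid, and N6 is the neutral ring nitrogen of a pyridine. Read across the arrow, O3-C5 forms and H3-O8 forms, while C5-N6 breaks and O3-H3 breaks. The reactants carry one positive and one negative formal charge, and the products carry none.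

The forecaster was given the structures, the bonds that change, the method and what was asked, and no number. The forecaster pictured O3 approaching C5 at a single transition state, with a tetrahedral adduct taking shape. The forecaster reasoned that the ion pair would hold the reactants tightly together in the gas phase. Loss of charge should assist the step strongly, but reorganising the ion pair should cost energy, and that cost should set the barrier. The forecaster judged C5-N6 to be long for an acyl nitrogen bond in the reactants. At the saddle point it should be stretched moderately, and most of the cleavage should come afterwards. The forecaster reasoned that a carboxylate would be a strong base in the gas phase. An alkoxide-like oxygen would otherwise not develop, so H3 should stand past its midpoint and closer to O8 in the transition structure.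

Energies and structures were taken from OrbMol v2, which is a neural network potential. The potential stands in for ωB97M-V with def2-TZVPD. Electronic energies were corrected by a small network trained on related steps at the potential's target DFT level. Gas-phase electronic energy is meant, counted from the starting minimum; at the reactant end the molecules lie together as a single complex. For this step the calculation arrives at a barrier of 11.6 kcal/mol; the blind forecast of 11.0 kcal/mol for the barrier lies 0.6 kcal/mol under the calculated value. The overall change carries a reaction energy that comes to -11.6 kcal/mol between the two end minima, where the products remain together as one complex. The barrier is counted from a single arrangement and conformer of the partners, and a lower one is not ruled out.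

The bond orders are of Wiberg's kind, taken from GFN2-xTB. The new ester linkage comes with O3-C5 of length 1.98 Å at the saddle point, beside an O3-C5 bond order of 0.29. The ester itself has an O3-C5 length of 1.37 Å in the path's last minimum. The hydroxyl group has O3-H3 of length 1.00 Å at the path's start and O3-H3 measuring 1.11 Å at the saddle. Beside that stands an O3-H3 bond order of 0.52. The bond from the acyl group to the ring nitrogen has C5-N6 of length 1.48 Å at the path's reactant end. Next comes C5-N6 measuring 1.53 Å in the transition structure; the forecast of 1.65 Å for C5-N6 is 0.12 Å longer than the calculated value. The same bond has a C5-N6 bond order of 0.83. At the carboxylate come a C9-O8 bond order of 1.33 and an H3-O8 bond order of 0.31. The acid has H3-O8 at 0.98 Å at the path's product end. The proton's contact with the carboxylate shows H3-O8 measuring 1.32 Å at the saddle; the guess of 1.12 Å for H3-O8 is 0.20 Å shorter than the calculated value. Electronic energies contain no zero-point energy, and a hydrogen moves in this step. A hydrogen bond that is not drawn joins H3 to a carboxylate oxygen of the isobutyrate (one bond from C9) at the start. At the end of this path the pyridine has left the carbon; a shallow tetrahedral adduct on the way is not ruled out at the reference level.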